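Student: When somebody quotes "the barrier" of this cycloaddition, which number do they mean?

Tutor: Let us look at the molecules before any number. The diene `CO[c:1]1o[cH:4][cH:8][cH:6]1` is a five-membered ring with one oxygen atom. C1 carries a methoxy group, and C4 on the other side of the ring oxygen carries only hydrogen. The alkene `C/[CH:9]=[CH:7]/C#N` has a cyano group on C7 and a methyl group on C9. In the product `CO[C@:1]12O[C@H:4]([CH:8]=[CH:6]1)[C@H:9](C)[C@H:7]2C#N` two new bonds are present: C1-C7 forms and C4-C9 forms. C6-C8 rises to a double bond, while C1-C6, C8-C4 and C7-C9 each drop to a single bond. The reacting atoms make a ring of six atoms at the transition state, and its shape is exo.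

From the structures alone, the forecaster reasoned that the methoxy group should bring the barrier below that of a bare furan. It thought that the methyl group on C9 would work the other way. For the reaction energy, the forecaster argued that two pi bonds would be traded for two sigma bonds. It reasoned that the cost of giving up the stabilised ring and building the oxygen bridge should eat into this gain.

Now we need a convention: the level is ωB97M-V/def2-TZVP//B3LYP-D3(BJ)/def2-SVP in the gas phase and the energies are given in electronic energy, unless something else is named; a barrier is counted from the separated molecules. On that footing the saddle point has a 17.6 kcal/mol barrier in electronic energy above the separated molecules at ωB97M-V/def2-TZVP//B3LYP-D3(BJ)/def2-SVP in the gas phase. The blind forecast of 19.0 kcal/mol for the barrier in electronic energy above the separated molecules at ωB97M-V/def2-TZVP//B3LYP-D3(BJ)/def2-SVP in the gas phase came out 1.4 kcal/mol too high, which counts as a hit. As for the energy of the whole step, the blind forecast of -13.0 kcal/mol for the reaction energy in electronic energy between the separate, relaxed molecules of the two sides at ωB97M-V/def2-TZVP//B3LYP-D3(BJ)/def2-SVP in the gas phase came out 1.7 kcal/mol too high, which counts as a hit.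

That is one correct answer to your question, and others stand beside it. Zero-point energy is the vibrational energy that a molecule keeps even in its lowest vibrational state. With this term included, going from electronic energy to electronic energy with zero-point energy at B3LYP-D3(BJ)/def2-SVP in the gas phase raises the barrier, counted from the separated molecules, by 1.3 kcal/mol. Next comes the thermal step: going from electronic energy to enthalpy at B3LYP-D3(BJ)/def2-SVP in the gas phase moves the barrier, counted from the separated molecules, by 0.6 kcal/mol, which counts as about the same. For the same saddle point the harmonic treatment yields a 32.1 kcal/mol barrier in free energy (harmonic, 1 atm) above the separated molecules at ωB97M-V/def2-TZVP//B3LYP-D3(BJ)/def2-SVP in the gas phase. Changing the standard state leaves a 30.2 kcal/mol barrier in free energy (harmonic, 1 M) above the separated molecules at ωB97M-V/def2-TZVP//B3LYP-D3(BJ)/def2-SVP in the gas phase. With the soft vibrations handled in the other way, the calculation gives a 32.5 kcal/mol barrier in free energy (low modes after Grimme, 1 atm) above the separated molecules at ωB97M-V/def2-TZVP//B3LYP-D3(BJ)/def2-SVP in the gas phase.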